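What could the forecaster see, and what could it not? The forecaster saw the drawn step, `COC(=O)CC/[C:8]([CH2:4]CC(=O)OC)=[O+:1]/[O-:5]>>COC(=O)CC/[C:8](=[CH:4]/CC(=O)OC)[O:1][OH:5]`, together with the bonds that change, and it saw no number of the calculation. As drawn, from left to right, this step is a 1,4-shift of a hydrogen from the syn alkyl group of a carbonyl oxide to its end oxygen.

What do the structures show? H4 is bonded to C4, C4 to C8, C8 to O1 and O1 to O5. The formal positive charge stands on O1 and the formal negative charge on O5. C8 carries a further chain and C4 a chain of its own, and each chain ends in an ester group. H4-C4 breaks and H4-O5 forms, so H4 passes from carbon to the end oxygen. C4-C8 gains double-bond character and C8-O1 drops to a single bond. On the right, O5 bears the former H4 and O1 stays bonded to C8.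

What should such a step cost, and what should its saddle point look like? The forecaster judged the cyclic path through C4, C8, O1, O5 and H4 a comfortable geometry for the shift. It reasoned that the second alkyl chain on C8 would stabilise the reactant somewhat but also the transition state, and that disubstitution would lower the barrier a little on balance. The forecaster argued that the ester group on the chain at C4 would be unconjugated with the forming double bond. It expected only a mild inductive pull from that group, with marginal help to the shift. The forecaster reasoned that the step should be clearly exothermic, with a strong oxygen-hydrogen bond and a carbon-carbon double bond formed at the expense of a carbon-hydrogen bond and the weak zwitterionic arrangement. The forecaster concluded that the transition state should be central. From all this it guessed a value for the barrier and a length each for H4-C4 and H4-O5 at the transition state.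

How far apart do the two ends lie? Barriers are counted from the reactant at its lowest located minimum; unless something else is named they are given in electronic energy, in the gas phase, at ωB97M-V/def2-TZVP//B3LYP-D3(BJ)/def2-SVP. For this step the calculation gives a reaction energy of -19.2 kcal/mol in electronic energy between the separate, relaxed molecules of the two sides at ωB97M-V/def2-TZVP//B3LYP-D3(BJ)/def2-SVP in the gas phase.

What does a surrounding continuum do to the climb? Going from the gas phase to the SMD (solvation model based on density) continuum model of acetonitrile at B3LYP-D3(BJ)/def2-SVP, in electronic energy, raises the barrier, counted from the reactant at its lowest located minimum, by 2.0 kcal/mol. Going from the gas phase to the SMD (solvation model based on density) continuum model of toluene at B3LYP-D3(BJ)/def2-SVP, in electronic energy, moves the barrier, counted from the reactant at its lowest located minimum, by 0.8 kcal/mol, which counts as about the same.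

How high is the climb itself? With the saddle point and the minima on both sides kept as optimised at B3LYP-D3(BJ)/def2-SVP, the barrier in electronic energy above the reactant at its lowest located minimum in the gas phase comes to 18.3 kcal/mol at B3LYP-D3(BJ)/def2-SVP, 19.9 kcal/mol at B3LYP-D3(BJ)/def2-TZVP, 20.1 kcal/mol at M06-2X/6-31G(d), 19.2 kcal/mol at M06-2X/def2-TZVP and 18.2 kcal/mol at ωB97M-V/def2-TZVP. The blind forecast of 18.0 kcal/mol for the barrier in electronic energy above the reactant at its lowest located minimum at ωB97M-V/def2-TZVP//B3LYP-D3(BJ)/def2-SVP in the gas phase came out 0.2 kcal/mol too low, which counts as a hit.

What of the bond that H4 leaves? In the optimised structures it runs from H4-C4 measuring 1.10 Å at the reactant end of the path to H4-C4 measuring 1.40 Å at the transition state. The forecast of 1.32 Å for H4-C4 came out 0.08 Å too short, which counts as a hit.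

And the bond that H4 makes? The calculation has H4-O5 measuring 0.97 Å at the product end of the path and H4-O5 measuring 1.29 Å at the transition state. The forecast of 1.27 Å for H4-O5 came out 0.02 Å too short, which counts as a hit.

By bond order is meant the Wiberg bond order in the IAO basis, by charge the IAO charge, at B3LYP-D3(BJ)/def2-SVP. What happens to the charges on the atoms of the transfer? For the moving atom the structures carry 0.17 e on H4 at the reactant end of the path and 0.25 e on H4 at the transition state. The receiving oxygen carries -0.48 e on O5 at the reactant end of the path and -0.39 e on O5 at the transition state. The carbon that gives up H4 carries -0.27 e on C4 at the reactant end of the path and -0.36 e on C4 at the transition state.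

How far have the bonds come at the saddle point? The two bonds to H4 show an H4-O5 bond order of 0.42 and an H4-C4 bond order of 0.45. Beside them stand a C4-C8 bond order of 1.29 and a C8-O1 bond order of 1.32. H4-O5 has made 47% of its change in bond order, and H4-C4 has made 50% of its change in bond order. The shift has a synchronicity of 0.97 at the transition state. On average the two forming and breaking bonds stand at 49% of their change in bond order at the transition state. The blind forecast that the transition state would be central holds: the saddle point is central.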